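`c1coc([C:2]2=[CH:3][C@H:5]3O[C@@H:7]2[CH:8]=[CH:4]3)c1`

A furyl group sits on C2, an alkene carbon next to the bridgehead C7, in the reaction as drawn: `c1coc([C:2]2=[CH:3][C@H:5]3O[C@@H:7]2[CH:8]=[CH:4]3)c1>>[CH:4]#[CH:8].c1coc(-[c:2]2[cH:7]o[cH:5][cH:3]2)c1`. As drawn, from left to right, this step is a retro-Diels-Alder loss of an alkyne from a 7-oxanorbornadiene to a furan. The reactant, `[CH:4]1=[CH:8][C@H:7]2O[C@@H:5]1[CH:3]=[C:2]2c1ccco1`, is a bicycle in which an oxygen atom bridges C5 and C7, and each of these bridgehead carbons bears one hydrogen. Its two carbon-carbon double bonds differ in what they carry: C2-C3 has the furyl group at C2 and a hydrogen at C3, while C4-C8 has one hydrogen on each carbon. Two bonds break, C7-C8 and C5-C4, one at each bridgehead. No bond forms between atoms that are apart in the reactant. The cuts release C4 and C8 as `[CH:4]#[CH:8]`, ethyne, in which C4-C8 is drawn triple where the reactant has it double. The other product, `c1coc(-[c:2]2[cH:3][cH:5]o[cH:7]2)c1`, is a bifuran, and its new furan ring runs through C2, C7, the oxygen, C5 and C3. In that ring C7-C2 and C3-C5 gain double-bond character, and C2-C3 drops to a single bond, which is the link between the two double bonds as drawn. The furyl group on C2 is the one substituent at the reacting atoms, and it ends on the carbon beside C7 in the new furan. For both reaction energies the reactant side's energy is taken off the product side's: a difference between the separate, relaxed molecules of the two sides; throughout this class one molecule becomes two; a single level serves throughout, B3LYP-D3(BJ)/def2-SVP in the gas phase, for geometries and harmonic frequencies too; each species counts as an ideal gas at 1 atm, 298.15 K. For this step the calculation gives a reaction energy of 16.0 kcal/mol in electronic energy and of 0.9 kcal/mol in free energy: its correction is -15.1 kcal/mol. One molecule ends as two, so vibration has turned into free motion: the entropy term alone comes to -12.5 kcal/mol; beside the entropy term stands -2.6 kcal/mol of zero-point energy and thermal enthalpy. Over 8,144 computed steps of every class in which one molecule becomes two (up to 24 non-hydrogen atoms), the median of the corrections is -15.1 kcal/mol and four in five fall between -17.1 kcal/mol and -13.3 kcal/mol; without a class to go by, the estimate is the electronic reaction energy less 15.1 kcal/mol, give or take 2.0 kcal/mol. The margin is too narrow for some kinds of splitting, though, which take off about 18 kcal/mol. For the 242 steps counted in this class alone the correction has a median of -15.6 kcal/mol and spans -17.3 kcal/mol to -14.8 kcal/mol in four cases of five; the step told here stands inside that range. The reaction energy in free energy of a further step of this class is estimated by its electronic reaction energy less 15.6 kcal/mol, the margin being 1.7 kcal/mol (how far that range reaches from its median); neither margin says how accurate a reaction energy is at this level: each measures the spread of the correction. On this step the rule by the count of molecules gives 0.9 kcal/mol, which is the computed value to the tenth. The class's rule on this step: 16.0 kcal/mol less 15.6 kcal/mol gives 0.4 kcal/mol, 0.5 kcal/mol from the computed 0.9 kcal/mol, inside the class's margin of 1.7 kcal/mol; the nearer estimate is the coarser one.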